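Which groups sit on the reacting atoms? The reaction as drawn is `COC(=O)[C:5]#[N+:8][S-:4].c1coc([C:1]2=[CH:2]CCC2)n1>>COC(=O)[C:5]1=[N:8][S:4][C@@H:2]2CCC[C@:1]12c1ncco1`.

C5 carries the methyl ester group and is joined by a triple bond to N8, which holds the terminal S4. The drawing places a formal positive charge on N8 and a formal negative charge on S4. These three atoms make an unbranched chain with the ester group at its carbon end.

What stands on the other side? C1 and C2 are the two ends of the double bond of a cyclopentene ring. C1 carries the oxazole ring, attached through the carbon between the ring oxygen and the ring nitrogen. C2 carries a hydrogen atom, and three methylene groups link it back to C1.

Which atoms join? The drawn product has C5 bonded to C1 and S4 bonded to C2, so two bonds form in the same step. The carbon with the ester group and the carbon with the oxazole ring end up as neighbours, and sulfur stands on the carbon that keeps its hydrogen.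

What becomes of the old multiple bonds? C5-N8, triple in the reactant, drops to a double bond. C1-C2 drops to a single bond. The product is drawn with no formal charges.

What ring results? The product holds a new five-membered ring of one sulfur, one nitrogen and three carbons, fused to the cyclopentane ring along a shared carbon-carbon bond.

How high is the barrier on the way from these two partners to that ring?

Each number in a solvent rests on single points at the gas-phase geometries, in electronic energy at B3LYP-D3(BJ)/def2-SVP, and is set against the gas phase; the barrier is counted from the complex of the two partners; up to 0.5 kcal/mol counts as about the same. For this step the calculation finds a barrier of 13.6 kcal/mol in the gas phase.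

For acetonitrile, the conductor-like model lowers the barrier by 0.4 kcal/mol; SMD raises it by 0.2 kcal/mol: both count as about the same as in the gas phase. For toluene, the conductor-like model lowers the barrier by 0.2 kcal/mol; SMD raises it by 0.7 kcal/mol: the first counts as about the same as in the gas phase. In the conductor-like model the barrier comes out about the same in acetonitrile and in toluene: 0.2 kcal/mol apart.

The charges are IAO charges. The labelled atoms are C5, N8 and S4 of the chain and C1 and C2 of the cyclopentene ring; at them C5-C1 and S4-C2 form, C5-N8 drops to a double bond and C1-C2 drops to a single bond. The labelled atoms bear 0.15 e more charge, whatever its sign, at the transition state than at the reactant end of the path. In every 100 steps computed alike whose labelled atoms bear over 0.10 e more charge, signs aside, at the transition state, acetonitrile in the conductor-like model lowers the barrier in 64, raises it in 16 and leaves it about the same in 20: this step belongs to the 20 with about the same barrier; in SMD acetonitrile leaves this step's barrier about the same.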